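I take the step as drawn: `CS(=O)(=O)n1[cH:8][cH:6][cH:3][cH:7]1.c1coc([CH:9]=[O:2])n1>>CS(=O)(=O)N1[C@H:8]2[CH:6]=[CH:3][C@@H:7]1[O:2][C@@H:9]2c1ncco1`. On seeing it, the forecaster thought that the five-membered ring would be the diene and that the carbonyl group would be the two-atom partner.

As drawn, from left to right, this step is a hetero-Diels-Alder reaction of a diene with a heterodienophile.

Partner A is `CS(=O)(=O)n1[cH:8][cH:6][cH:3][cH:7]1`, which bears C3, C6, C7 and C8, and partner B is `[O:2]=[CH:9]c1ncco1`, which bears O2 and C9.

I read the drawing before anything else. C7 and C8 are the two ring carbons bonded to the nitrogen, and that nitrogen carries the sulfonyl group. C9 is the aldehyde carbon, bonded to the oxazole ring, and O2 is its oxygen. Two bonds form: C8-C9 and C7-O2. C9-O2 drops to a single bond. C6-C3 rises to a double bond. C8-C6 and C3-C7 drop to single bonds. The reacting atoms form a ring of six atoms, on an endo path. I commit to that reading and move on.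

What would the cost be? The forecaster reasoned that the ring would have to give up a stabilisation of its own in the transition state. It reasoned that the sulfonyl group would lower that cost without removing it. It thought the carbonyl would be a reluctant partner. From these two costs the forecaster inferred a figure for the barrier. The forecaster expected the carbon end to bond the more readily because the oxazole ring would draw electron density from C9. The oxygen end was thought to be poorly matched with the sulfonylated ring. The forecaster concluded that C7-O2 would be the longer of the two forming bonds at the saddle point. It guessed a length for each of the two. The forecaster judged that the new bonds would need to be fairly well developed before any payback appeared. It concluded that the transition state would be central.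

Now the optimised saddle point. I begin at the carbon end, where the structure has C8-C9 at 1.80 Å at the transition state. The forecast of 2.15 Å for C8-C9 was 0.35 Å too long. I go to the oxygen end, where the structure has C7-O2 at 1.95 Å. The forecast of 2.35 Å for C7-O2 was 0.40 Å too long. For scale I look along the path and find C8-C9 at 1.59 Å at the product end of the path and C7-O2 at 1.47 Å.

Lengths are settled. I want bond orders next. Here, by bond order is meant the Wiberg bond order in the IAO basis, by charge the IAO charge, at B3LYP-D3(BJ)/def2-SVP. The saddle point carries C8-C9 with a bond order of 0.67 at the transition state and C7-O2 with a bond order of 0.43. The ring bonds in the same structure show C6-C3 with a bond order of 1.69, C8-C6 with a bond order of 1.12 and C3-C7 with a bond order of 1.18. The carbonyl bond stands as C9-O2 with a bond order of 1.24. How far have the new bonds come? C8-C9 has covered 72% of the way to its product bond order, and C7-O2 has covered 49% of the way to its product bond order. On average the two forming bonds stand at 61% of their change in bond order. The blind forecast that the transition state would be central does not hold: this is a late transition state. The path runs in one stage, and the structure has a synchronicity of 0.81 at the transition state.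

Next, the two partners. Partner A has given up 0.38 e of charge at the transition state, and partner B has taken up 0.38 e of charge at the transition state.

Only now do I need energies. Unless something else is named, barriers are counted from the separated molecules and given in enthalpy, in the gas phase, at ωB97X-D/def2-TZVP//B3LYP-D3(BJ)/def2-SVP. The step overall comes out as a reaction energy that comes to 14.6 kcal/mol between the separate, relaxed molecules of the two sides, in enthalpy at ωB97X-D/def2-TZVP//B3LYP-D3(BJ)/def2-SVP in the gas phase. Where does the climb come from? The 38.7 kcal/mol of electronic energy to distort partner A, the 26.4 kcal/mol of electronic energy to distort partner B and the electronic interaction energy of -41.4 kcal/mol between them add up to the barrier of 23.7 kcal/mol in electronic energy above the separated molecules at B3LYP-D3(BJ)/def2-SVP in the gas phase. The electronic distortion energy of partner A at B3LYP-D3(BJ)/def2-SVP in the gas phase, 38.7 kcal/mol, is larger than that of partner B, 26.4 kcal/mol. Last comes the barrier itself, and the calculation gives a 28.7 kcal/mol barrier above the separated molecules, in enthalpy at ωB97X-D/def2-TZVP//B3LYP-D3(BJ)/def2-SVP in the gas phase. The blind forecast of 27.0 kcal/mol for the barrier in enthalpy above the separated molecules at ωB97X-D/def2-TZVP//B3LYP-D3(BJ)/def2-SVP in the gas phase was 1.7 kcal/mol too low, which counts as a hit.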